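Good morning, everyone. Start at the reactant end of the path, where every bond stands as drawn, and keep this reaction in front of you: `O=C(C(F)(F)F)[C:8]#[N+:3][S-:6].C1CC1[C:9](C1CC1)=[O:1]>>O=C(C(F)(F)F)[C:8]1=[N:3][S:6][O:1][C:9]1(C1CC1)C1CC1`. Read the left-hand partner along its chain. C8 is triple-bonded to N3, and N3 is bonded to S6. N3 carries the positive formal charge and S6 the negative one. C8 also bears a carbonyl group, and the carbon of that group bears a trifluoromethyl group. Now the right-hand partner, a ketone. C9 is double-bonded to O1 and carries two cyclopropyl rings. What kind of step is this? As drawn, from left to right, this step is a 1,3-dipolar cycloaddition of a nitrile sulfide to a carbonyl group. This way round is one of two ways in which these two partners could add; calculation alone does not settle which way such partners take in an experiment.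

Now read the right-hand side of the arrow and mark for yourselves what differs from the left. Two bonds form: C8-C9 and S6-O1. The product holds a five-membered ring. Walk round it and you pass C8, N3, S6, O1 and C9, and then you are back at C8. C9-O1 drops to a single bond. C8-N3 is triple on the left and double on the right. N3 and S6 carry no formal charge on the right. C9 is now bonded to O1, to C8 and to both cyclopropyl rings. Take a moment with the drawing, because all that comes next hangs on those labels.

You need two things in hand for the walk along the path. What follows is electronic energy at B3LYP-D3(BJ)/def2-SVP in the gas phase, with each barrier counted from the complex of the two partners, wherever nothing else is named. The bond orders are of Wiberg's kind, in the IAO basis.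

Take the pair C8 and C9 and the pair S6 and O1, and read where they stand: 26% into the stretch of the path in which the bonds change, the electronic energy at B3LYP-D3(BJ)/def2-SVP in the gas phase stands at 18.7 kcal/mol above the complex of the two partners; C8-C9 is 2.21 Å long (bond order 0.17), S6-O1 is 2.56 Å long (0.09).

How high is the pass you have to cross? The calculation finds a barrier of 23.8 kcal/mol at B3LYP-D3(BJ)/def2-SVP in the gas phase, in electronic energy, above the complex of the two partners. Beside it stands a barrier of 23.8 kcal/mol at ωB97M-V/def2-TZVP//B3LYP-D3(BJ)/def2-SVP in the gas phase, in electronic energy, above the complex of the two partners. Where does the transition state lie? The transition state comes at 47% of the stretch of the path in which the bonds change. And is it early or late? Early or late is judged here by the bond orders: on average the two forming bonds have come 41% of their way at the transition state (early under 40%, late over 60%), which makes it central; the place on the way, in per cent of the stretch, is a second measure.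

Now return to C8 with C9 and S6 with O1, on the other side of the pass: 99% into the stretch of the path in which the bonds change, the electronic energy at B3LYP-D3(BJ)/def2-SVP in the gas phase stands at 2.5 kcal/mol above the complex of the two partners; C8-C9 is 1.56 Å long (bond order 0.92), S6-O1 is 1.90 Å long (0.77).

The path goes on beyond the point at 99% of that stretch: the energy there is still 7.7 kcal/mol above the minimum at the product end of the path. For the step as a whole, you have a reaction energy of -5.2 kcal/mol at B3LYP-D3(BJ)/def2-SVP in the gas phase, in electronic energy, between the minima at the two ends of the path. With the geometries unchanged, a better level, ωB97M-V/def2-TZVP, gives this step a reaction energy of -21.4 kcal/mol.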